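Read off the drawing, the atoms at the centre of this step carry a methyl group and a methyl ester, with a fluorinated phenyl ring close by: `CO[C:7](=O)[C@@:8]1(C)[CH:9]=[CH:5][C:1](c2cccc(F)c2)=[CH:3]1>>CO[C:7](=O)[C@@H:9]1[C:8](C)=[CH:3][C:1](c2cccc(F)c2)=[CH:5]1`. The step drawn here, read from left to right, is a [1,5]-sigmatropic shift of an acyl group around a cyclopentadiene ring.

Where do these groups sit on the left? The ring of the reactant has five carbons, running C8, C9, C5, C1, C3 and back to C8. C8 is a quaternary carbon with four carbon neighbours: C9, C3, C7 and the carbon of the methyl group. C7 is the carbonyl carbon of the ester, bonded to a doubly bound oxygen and a methoxy group. C9 carries one hydrogen and is double bonded to C5, which also carries one hydrogen. The second ring neighbour of C8 is C3, which carries one hydrogen and is double bonded to C1. C1 bears the phenyl ring, whose fluorine stands at a meta position. C1 is bonded to neither C8 nor C9: C3 links it to C8, and C5 links it to C9.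

Which bonds are made and lost? C7-C9 forms and C7-C8 breaks. The ester group moves, with C7 as its point of attachment, from C8 to the neighbouring ring atom C9. C7 leaves a carbon that bears a methyl group and reaches a carbon that bears one hydrogen. It keeps both of its oxygens.

What becomes of the double bonds of the ring? In the same step, C8-C3 rises to a double bond and C5-C1 rises to a double bond. C9-C5 drops to a single bond, and C1-C3 drops to a single bond.

What does the product bear? C9 is now the saturated carbon of the ring, holding one hydrogen and the ester through C7. C8 keeps its methyl group and is double bonded to C3. C1 keeps the phenyl ring and is double bonded to C5. C3 and C5 each still carry one hydrogen. C8 on the left and C9 on the right are each drawn as a stereocentre.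

Energies are electronic, at B3LYP-D3(BJ)/def2-SVP in the gas phase, counted from the minimum at the reactant end of the path; how far a bond has come means the share made of its change in Wiberg bond order between the path's two ends. This step's barrier is 28.3 kcal/mol and its reaction energy -3.6 kcal/mol. At the saddle point C7-C9 measures 1.90 Å (bond order 0.42) and C7-C8 measures 1.91 Å (bond order 0.42). On the mean the two forming and breaking bonds have come 50% of their way at the saddle point; the 184 steps of its class computed alike show a median of 49%, eight of ten between 48% and 52%: this step lies inside that span. Cut in two at their median reaction energy, -2.7 kcal/mol, these steps stand so: the half with the lower reaction energies has its saddle points at a median of 49%, the other half at 50%: within a point of each other: in this class the two halves do not part; this step is of the half with the lower reaction energies. Three classes, computed alike and ordered by their median reaction energies, each with that median and, behind it, the median of how far the bonds have come at its saddle points: 127 steps of the kind a 1,2-shift of hydrogen in a singlet carbene: -55.2 kcal/mol, 48%; 198 steps of the kind a transfer of two hydrogens from formic acid to a carbonyl group, drawn as one step: -17.6 kcal/mol, 42%; this step's own class, 184 steps: -2.7 kcal/mol, 49%. Eight of ten or more of the steps of this step's class keep within 3 points of its median; allow for as much on a next step of the class.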